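`COC(=O)[C:9]1=[C:6](c2cccc(F)c2)[N:5](C)[C:7](=[O:10])[C:1]1=[O:2]`

Start with the ring, since everything here happens in it. Five atoms close it: N5, C6, C9, C1 and C7. N5 bears a methyl group and is joined to C7, a carbonyl carbon that carries O10. Next to C7 sits C1, a second carbonyl carbon, which carries O2. C9 bears the methyl ester group, and C6 bears a phenyl ring with one fluorine on it. What has to happen to these atoms? The two sides of the step say it: `COC(=O)[C:9]1=[C:6](c2cccc(F)c2)[N:5](C)[C:7](=[O:10])[C:1]1=[O:2]>>COC(=O)[C:9](/[C:6](c1cccc(F)c1)=[N:5]/C)=[C:1]=[O:2].[C-:7]#[O+:10]`. As drawn, from left to right, this step is a loss of carbon monoxide from a pyrrole-2,3-dione to an imidoylketene.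

Compare the two sides atom by atom. C7 leaves with O10 as a small molecule of its own, so two bonds break: N5-C7 and C7-C1. The ring is gone, and an open chain remains. In that chain N5-C6 rises to a double bond, C9-C6 drops to a single bond, and C1-C9 rises to a double bond; in the departing carbon monoxide, C7-O10 rises to a triple bond. C1 keeps O2 and C9 as its two neighbours.

A sceptic now has questions. How high is the saddle point between these two sides? Is that height one number, or does it depend on the method applied to the same structures? And where does the step end in energy?

No figure means anything until its terms are fixed: barriers are counted from the reactant at its lowest located minimum; unless something else is named they are given in electronic energy, in the gas phase, at ωB97M-V/def2-TZVP//B3LYP-D3(BJ)/def2-SVP. For this saddle point the calculation gives a 42.3 kcal/mol barrier in electronic energy above the reactant at its lowest located minimum at ωB97M-V/def2-TZVP//B3LYP-D3(BJ)/def2-SVP in the gas phase.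

How far does that figure move when the method changes? With the saddle point and the minima on both sides kept as optimised at B3LYP-D3(BJ)/def2-SVP, the barrier in electronic energy above the reactant at its lowest located minimum in the gas phase comes to 45.4 kcal/mol at B3LYP-D3(BJ)/def2-SVP, 53.0 kcal/mol at PBE0-D3(BJ)/def2-SVP, 48.3 kcal/mol at PBE0-D3(BJ)/def2-TZVP, 46.3 kcal/mol at ωB97X-D/6-311+G(d,p) and 42.3 kcal/mol at ωB97M-V/def2-TZVP. What has to be known next is each shift against the level of the geometries. On that comparison, in electronic energy in the gas phase, the change from B3LYP-D3(BJ)/def2-SVP to PBE0-D3(BJ)/def2-SVP//B3LYP-D3(BJ)/def2-SVP raises the barrier, counted from the reactant at its lowest located minimum, by 7.6 kcal/mol. Next, in electronic energy in the gas phase, the change from B3LYP-D3(BJ)/def2-SVP to PBE0-D3(BJ)/def2-TZVP//B3LYP-D3(BJ)/def2-SVP raises the barrier, counted from the reactant at its lowest located minimum, by 2.9 kcal/mol. A third comparison remains: in electronic energy in the gas phase, the change from B3LYP-D3(BJ)/def2-SVP to ωB97X-D/6-311+G(d,p)//B3LYP-D3(BJ)/def2-SVP moves the barrier, counted from the reactant at its lowest located minimum, by 0.9 kcal/mol, which counts as about the same.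

That leaves the end of the path. The step shows a 35.8 kcal/mol reaction energy in electronic energy between the minima at the two ends of the path at B3LYP-D3(BJ)/def2-SVP in the gas phase. The path has a 26.1 kcal/mol reaction energy in electronic energy between the minima at the two ends of the path at ωB97M-V/def2-TZVP//B3LYP-D3(BJ)/def2-SVP in the gas phase.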